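How high is the barrier for this ring closure, and what does its transition state look like?

Let us take that slowly, and begin with what the forecaster could see, and what not. It could see the structures and the bonds that change. The numbers of the calculation were hidden from it. You can start from the same place, so here is the reaction as drawn: `Cl/[CH:7]=[CH:5]/[CH:9]=[CH2:2].Fc1cc(F)cc(C[CH:1]=[O:4])c1>>Fc1cc(F)cc(C[C@H:1]2[C@@H:7](Cl)[CH:5]=[CH:9][CH2:2][O:4]2)c1`. As drawn, from left to right, this step is a hetero-Diels-Alder reaction of a diene with a heterodienophile. Partner A is `[CH2:2]=[CH:9]/[CH:5]=[CH:7]/Cl`, which bears C2, C5, C7 and C9, and partner B is `[O:4]=[CH:1]Cc1cc(F)cc(F)c1`, which bears C1 and O4.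

Now read the drawing with me. C7 bears the chlorine, and C2 is the open methylene end of the four-carbon chain. C1 is the carbonyl carbon, joined to O4 and to the methylene group that carries the difluorophenyl ring. Two bonds form, C7-C1 and C2-O4, and the drawn product has a six-membered ring made of C1, C7, C5, C9, C2 and O4. C1-O4 drops to a single bond, C7-C5 and C9-C2 drop to single bonds, and C5-C9 rises to a double bond.

Here is how the forecaster went on from those structures. The forecaster reasoned that a simple aldehyde like partner B would react poorly with a diene. It expected the chlorine on C7 to do almost nothing to ease the climb. The forecaster assumed that the arylmethyl group on C1 would be close to a spectator. The forecaster concluded that an uncatalyzed step of this kind would face a hard climb. For the geometry, the forecaster reasoned that C1 would be the electrophilic site and, probably mistakenly, that C7 would be the nucleophilic end, which in this diene is more likely C2, the end far from the chlorine. It expected C7-C1 to be tighter than C2-O4 at the transition state. The forecaster judged that both distances would lie midway between nonbonded contact and the final bond, and that the transition state would be central on the path.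

Now we can turn to the calculation, one question at a time. Does anything sit between the two ends of the reaction? The path has a single stage, and the saddle point carries a single imaginary frequency of 540i cm-1.

How long are the forming bonds there? Take the carbon-carbon bond to begin with: the optimised structures show a C7-C1 distance of 1.54 Å at the product end of the path and a C7-C1 distance of 2.08 Å at the transition state. The forecast of 2.05 Å for C7-C1 came out 0.03 Å too short, which counts as a hit. The carbon-oxygen side comes with a C2-O4 distance of 1.42 Å at the product end of the path and a C2-O4 distance of 1.99 Å at the transition state. The forecast of 2.25 Å for C2-O4 came out 0.26 Å too long. Both bonds also take part in the motion across the saddle point: of the stretching of the two forming bonds in the imaginary mode, C7-C1 makes up 55%.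

How far have the bonds come? For that question we need a scale, and by bond order is meant the Wiberg bond order in the IAO basis, by charge the IAO charge, at B3LYP-D3(BJ)/def2-SVP. The saddle point has a C7-C1 bond order of 0.44 at the transition state and a C2-O4 bond order of 0.37. Around the ring, the carbons of partner A show a C5-C9 bond order of 1.43, a C7-C5 bond order of 1.38 and a C9-C2 bond order of 1.45. The carbonyl stands at a C1-O4 bond order of 1.44. Put on a common scale, C7-C1 has made 46% of its change in bond order, and C2-O4 has made 39% of its change in bond order. On average the two forming bonds stand at 42% of their change in bond order. The blind forecast that the transition state would be central holds: this is a central transition state.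

What about the orbitals of the two molecules? Partner A has the HOMO of partner A at -6.5 eV at B3LYP-D3(BJ)/def2-SVP and the LUMO of partner A at -1.2 eV at B3LYP-D3(BJ)/def2-SVP. Partner B has the HOMO of partner B at -7.0 eV at B3LYP-D3(BJ)/def2-SVP and the LUMO of partner B at -1.0 eV at B3LYP-D3(BJ)/def2-SVP. Across the pair, the gap from the HOMO of partner B to the LUMO of partner A at B3LYP-D3(BJ)/def2-SVP, 5.7 eV, is larger than the gap from the HOMO of partner A to the LUMO of partner B at B3LYP-D3(BJ)/def2-SVP, 5.4 eV. At the saddle point, partner A has given up 0.18 e of charge at the transition state.

That leaves the energy, so we need to fix the convention: unless something else is named, an energy here is an electronic energy with zero-point energy at ωB97M-V/def2-TZVP on geometries from B3LYP-D3(BJ)/def2-SVP in the gas phase and a barrier is counted from the separated molecules. Bending the molecules into place has its price, and the electronic distortion energy of partner A at B3LYP-D3(BJ)/def2-SVP in the gas phase, 27.8 kcal/mol, is larger than that of partner B, 13.6 kcal/mol. Against that price stands an electronic interaction energy of -25.7 kcal/mol between the two distorted partners at the transition state at B3LYP-D3(BJ)/def2-SVP in the gas phase. Over the whole step, the calculation arrives at a reaction energy of -24.1 kcal/mol at ωB97M-V/def2-TZVP//B3LYP-D3(BJ)/def2-SVP in the gas phase, in electronic energy with zero-point energy, between the separate, relaxed molecules of the two sides. One count of the climb comes to a 15.8 kcal/mol barrier at B3LYP-D3(BJ)/def2-SVP in the gas phase, in electronic energy, above the separated molecules. The count that answers your question is a 25.4 kcal/mol barrier at ωB97M-V/def2-TZVP//B3LYP-D3(BJ)/def2-SVP in the gas phase, in electronic energy with zero-point energy, above the separated molecules. The blind forecast of 32.0 kcal/mol for the barrier in electronic energy with zero-point energy above the separated molecules at ωB97M-V/def2-TZVP//B3LYP-D3(BJ)/def2-SVP in the gas phase came out 6.6 kcal/mol too high.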